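`[BH3-:6][NH3+:8].Fc1ccc(C[CH:1]=[O:7])cc1`

Start with what sits where on the drawing. One partner is an aldehyde: the reacting carbon, C1, carries one hydrogen of its own, a double bond to O7 and a methylene group. O7 carries C1 alone. Past the methylene comes a six-membered benzene ring with a fluorine para to that methylene. The other partner is an amine borane: B6 carries three hydrogens, H6 among them, and N8 carries three hydrogens, H8 among them. B6 and N8 are bonded to each other, with a formal minus charge on boron and a formal plus charge on nitrogen. Beyond hydrogens and each other, these two atoms carry nothing. The reaction as drawn: `[BH3-:6][NH3+:8].Fc1ccc(C[CH:1]=[O:7])cc1>>[BH2:6][NH2:8].Fc1ccc(C[CH2:1][OH:7])cc1`. The step drawn here, read from left to right, is a transfer of two hydrogens from an amine borane to a carbonyl group.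

Now the bookkeeping, atom by atom. H6 stands on boron left of the arrow and on carbon right of it: B6-H6 breaks and H6-C1 forms. H8 stands on nitrogen left of the arrow and on oxygen right of it: H8-N8 breaks and H8-O7 forms. That makes two bonds that form and two that break, all four of them bonds to hydrogen. Note the pairing. The two atoms giving up a hydrogen, B6 and N8, are neighbours, and the two atoms taking one, C1 and O7, are neighbours as well. Boron's hydrogen goes to carbon, nitrogen's hydrogen goes to oxygen.

On the aldehyde side, C1-O7 drops to a single bond. C1 ends up with two hydrogens, the former H6 and its original one, plus the methylene, and O7 ends up holding the former H8. The product on this side is a primary alcohol, and the methylene, the ring and the fluorine stand unchanged on both sides of the arrow. On the other side, B6 keeps two hydrogens and N8 keeps two hydrogens. The formal charges are gone from the drawing of this product, and B6-N8 is drawn as a single bond on both sides. The reacting atoms, then, are C1, O7, B6 and N8 plus the two travelling hydrogens, H6 and H8.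

Energies are electronic, at B3LYP-D3(BJ)/def2-SVP in the gas phase, counted from the complex of the two partners; how far a bond has come means the share made of its change in Wiberg bond order between the path's two ends. This step's barrier is 9.2 kcal/mol and its reaction energy -18.2 kcal/mol. The saddle point in numbers: H8-O7 1.37 Å (bond order 0.29), H6-C1 1.37 Å (bond order 0.44), H8-N8 1.15 Å (bond order 0.60) and B6-H6 1.38 Å (bond order 0.50). On the mean the four forming and breaking bonds have come 39% of their way at the saddle point; the 97 steps of its class computed alike show a median of 38%, eight of ten between 35% and 41%: this step lies inside that span. Cut in two at their median reaction energy, -15.3 kcal/mol, these steps part so: the more downhill half has its saddle points at a median of 38%, the other half at 39%: in this class the two halves do not part clearly; this step is of the more downhill half. Three classes, computed alike and ordered by their median reaction energies, each with that median and, behind it, the median of how far the bonds have come at its saddle points: 223 steps of the kind a 1,3-dipolar cycloaddition of a nitrone to an alkyne: -43.3 kcal/mol, 31%; this step's own class, 97 steps: -15.3 kcal/mol, 38%; 46 steps of the kind a 1,3-shift of a silyl group from nitrogen to oxygen: +9.2 kcal/mol, 51%.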